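I read the drawing before anything else. The hydrogen member is `[CH:3]#[N+:2][CH2-:5].C1CO[CH:4]=[CH:6]C1>>C1CO[C@H:4]2[CH2:5][N:2]=[CH:3][C@H:6]2C1`. The methyl member is `C[C:3]#[N+:2][CH2-:5].C1CO[CH:4]=[CH:6]C1>>C[C:3]1=[N:2][CH2:5][C@@H:4]2OCCC[C@H:6]12`. C3 carries the varied group: a hydrogen in one, a methyl group in the other. C3 is itself a reacting atom, and it gains a new bond to C6. C6 has a ring methylene beside it. C5 is the methylene end of the same partner, and its new bond goes to C4. C4 carries the ring oxygen. C6-C4 drops to a single bond, and N2-C3 drops from a triple to a double bond. Two bonds form, C3-C6 and C5-C4, and a five-membered ring closes onto the six-membered ring. I settle that: the change sits directly on an atom that gains a bond.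

Now the blind forecast, made from the structures alone. The forecaster reasoned that both partners were electron-rich. It expected the barrier to hang on how well the dipole could accept electron density from the alkene. The forecaster argued that a methyl group on C3 would push electron density into the dipole and make it a worse acceptor. It also reasoned that the methyl group would steady the starting molecule, and that this gain would have to be given up on bending. Some contact between the methyl group and the ring at C6 was also expected. The forecaster expected the hydrogen member to have the lower barrier and the methyl member to lie above it.

The setting, unless another is named: electronic energy, ωB97M-V/def2-TZVP//B3LYP-D3(BJ)/def2-SVP, the gas phase, with a barrier measured from the separated molecules. On the ordering of the two members: the blind forecast that the hydrogen member would have the lower barrier does not hold: the barrier in electronic energy above the separated molecules at ωB97M-V/def2-TZVP//B3LYP-D3(BJ)/def2-SVP in the gas phase for the methyl member, 13.2 kcal/mol, is lower than that for the hydrogen member, 14.5 kcal/mol. The blind forecast of 2.0 kcal/mol for the gap by which the hydrogen member would lie below the other, both barriers taken in electronic energy above the separated molecules at ωB97M-V/def2-TZVP//B3LYP-D3(BJ)/def2-SVP in the gas phase, came out 3.3 kcal/mol too large. In the calculation, the barrier in electronic energy above the separated molecules at ωB97M-V/def2-TZVP//B3LYP-D3(BJ)/def2-SVP in the gas phase of the methyl member lies 1.3 kcal/mol below that of the hydrogen member.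

Now I go to each transition state. Bond orders are Wiberg bond orders in the IAO basis, at B3LYP-D3(BJ)/def2-SVP. The group stands on C3. I ask about C3-C6, then C5-C4. In the hydrogen member, C5-C4 and C3-C6 are about equally far along at the transition state of the hydrogen member. I turn to the other member, and there C5-C4 and C3-C6 are about equally far along at the transition state of the methyl member. Setting the pair side by side, the two members are about the same in the mean share of their change in bond order that the two forming bonds have made, the share of its change in bond order that C3-C6 has made, the share of its change in bond order that C5-C4 has made and the synchronicity, all at the transition state. As for the place on the path, the transition state is early in both members.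

Where does the step end? The products are `C1=NC[C@@H]2OCCC[C@H]12` and `CC1=NC[C@@H]2OCCC[C@H]12`. The reaction energy in electronic energy between the separate, relaxed molecules of the two sides at ωB97M-V/def2-TZVP//B3LYP-D3(BJ)/def2-SVP in the gas phase for the hydrogen member, -72.7 kcal/mol, and that for the methyl member, -72.9 kcal/mol, are about the same.

I close on the method used for the geometries. The barrier in electronic energy above the separated molecules at B3LYP-D3(BJ)/def2-SVP in the gas phase for the hydrogen member, 11.3 kcal/mol, is higher than that for the methyl member, 9.8 kcal/mol.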